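In `C#[C:4][CH2:3][OH:2].N[C:9](O)=[O:1]>>[O:2]=[CH2:3].C#[C:4][C:9](N)(O)[OH:1]`, an alkyne carbon, C4, sits next to the methylene carbon C3, which carries the hydroxyl oxygen O2, while an amino group and a hydroxyl group sit on the carbonyl carbon C9. The steps classed with this one are steps that start from two molecules, taken from a public data set and computed anew; they share one pattern of bonds with it: a carbon-carbon bond forms, a hydrogen-oxygen bond forms, a carbon-carbon bond breaks, a hydrogen-oxygen bond breaks, a carbon-oxygen single bond becomes a double bond and a carbon-oxygen double bond becomes a single bond. Of a structure only the changing bonds, and which of them have an atom in common, decide on membership; 10 non-hydrogen atoms is the largest member's size. One partner, `C#[C:4][CH2:3][OH:2]`, is propargyl alcohol: a chain of three carbons with the triple bond at one end and the hydroxyl group at the other. C3 is bonded to C4 on one side and to O2 on the other, and H2 is the hydroxyl hydrogen on O2. The other partner, `N[C:9](=[O:1])O`, is carbamic acid, with the carbonyl oxygen O1 on C9. C4-C9 forms, joining the alkyne carbon to the carbonyl carbon, and C3-C4 breaks, so the alkynyl group passes from C3 to C9. O2-H2 breaks and H2-O1 forms, so H2 passes from O2 to O1. C3-O2 rises to a double bond and C9-O1 drops to a single bond. At the saddle point the reacting atoms form a ring of six atoms. The products are formaldehyde, `[CH2:3]=[O:2]`, made of C3 and O2, and `C#[C:4][C:9](N)(O)[OH:1]`, in which C9 bears the alkynyl group, the amino group and two hydroxyl groups. Counted from the separated molecules: electronic energies, gas phase, geometries from B3LYP-D3(BJ)/def2-SVP throughout. At B3LYP/def2-SVP this step's barrier is 59.1 kcal/mol, at B3LYP-D3(BJ)/def2-SVP 52.9 kcal/mol: a move by -6.2 kcal/mol. That move has a median of -6.4 kcal/mol in its class (119 steps computed alike) and runs from -8.1 kcal/mol to -5.0 kcal/mol in eight of ten: this step lies inside that span. What to allow for on a next step of this class computed alike: 1.7 kcal/mol around the barrier at B3LYP/def2-SVP with the class's median added, as in eight of ten or more of these steps. Two distances for this step: 6.2 kcal/mol between its barriers at B3LYP/def2-SVP and at B3LYP-D3(BJ)/def2-SVP as they stand, 0.2 kcal/mol once the median is added (52.7 kcal/mol): the latter is within the allowance. This step is one of the 119 steps counted.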